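How high is the barrier of this step, and can one saddle point really carry several numbers?

Let us read the drawing carefully: `c1(C2CCC2)noc2c1ccc(c2)Nc1n[nH]c2[n:8]ccnc12.[Br:9][CH2:7]c1ccc(cc1)F>>c1c(Nc2c3ncc[n+:8]([CH2:7]c4ccc(cc4)F)c3[nH]n2)ccc2c(noc12)C1CCC1.[Br-:9]`. N8 sits in the six-membered ring of the substrate and carries no hydrogen. One neighbour of N8 is a ring-fusion carbon, and that carbon bears the five-membered ring's nitrogen with its hydrogen. C7 is a methylene carbon between Br9 and a benzene ring with fluorine at the opposite ring position. In the product, N8 bears C7 and a positive formal charge, and Br9 stands alone as bromide. N8-C7 forms and C7-Br9 breaks. The drawing shows a displacement of halide from an alkyl halide by a pyridine-type nitrogen.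

Three questions are open. How high is the saddle point? What becomes of that number when the kind of energy changes? And what becomes of it when the zero changes?

To put a number on the first, note that values are gas-phase electronic energy, measured from the separate molecules, except where stated. Coordinates and energies were produced by a neural network potential, OrbMol v2. The saddle point of this step stands at a 30.4 kcal/mol barrier in electronic energy above the separate molecules. The barrier is that of one starting conformer.

Now for the kind of energy. The treatment of low modes after Grimme places each vibration's entropy between that of a harmonic oscillator and that of a free rotor, the softer the vibration, the closer to the rotor, while zero-point energy and enthalpy stay harmonic. With that treatment, free energy (298 K, 1 atm, low modes treated after Grimme) in place of electronic energy raises the barrier from the isolated molecules by 14.3 kcal/mol. The same saddle point then carries a 44.7 kcal/mol barrier in free energy above the separated molecules.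

Now for the zero. Two partners offer two places to begin the count: each molecule on its own, or the pair that they form. From the complex of both partners the electronic barrier is 6.2 kcal/mol higher than from the isolated molecules. Taken from the pair, the saddle point shows a 36.6 kcal/mol barrier in electronic energy above the two partners' complex. In the other kind of energy it shows a 37.5 kcal/mol barrier in free energy above the complex of the two partners. The potential aims to copy ωB97M-V with def2-TZVPD.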